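How high is the barrier in this step, how long are the changing bonds at the saddle point, and what does the transition state look like?

Let us take that slowly, and begin with a forecaster who worked blind. It could see the structures, the bonds that change, the level, the medium and what was asked. It could see no number of the calculation. Here is the step it was shown: `C[C:9](=[NH:8])[O:1][CH2:3]/[CH:7]=[CH:4]/c1ccc(Br)cc1>>C[C:9]([NH:8][C@@H:4](c1ccc(Br)cc1)[CH:7]=[CH2:3])=[O:1]`.

As drawn, from left to right, this step is a [3,3]-sigmatropic rearrangement of an allylic imidate to an amide (the Overman type).

Read the drawing with me, atom by atom. On the left, O1 sits between C9 and C3, and N8 is double-bonded to C9, which also carries a methyl group. C3 is joined to C7, C7 is double-bonded to C4, and C4 bears the bromophenyl ring. On the right, N8 is bonded to C4, O1 is double-bonded to C9, and the carbon-carbon double bond lies between C7 and C3. So N8-C4 forms and O1-C3 breaks. Around them, C9-O1 rises to a double bond, N8-C9 drops to a single bond, C3-C7 rises to a double bond, and C7-C4 drops to a single bond.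

Now follow the forecaster's thinking. From these structures alone the forecaster reasoned that an amide replacing an imidate would make the step strongly downhill. It reasoned that a barrier would remain because the carbon-carbon pi bond and the carbon-oxygen sigma bond would be lost before the new bonds were fully made. The forecaster guessed a free energy barrier from that cost.

Next it turned to the substituent. The forecaster reasoned that the bromophenyl ring could delocalise positive charge building on the benzylic carbon C4. It concluded that the transition state should be somewhat dissociative. The allyl fragment should carry partial cationic character, and the imidate oxygen should carry partial negative character. The forecaster expected O1-C3 to be stretched at the saddle point. It expected N8-C4 to stay long since nitrogen would be attacking a carbon more substituted than C3. The forecaster guessed a length for each of these two bonds. Finally the forecaster judged that these two bonds and the pull of the driving force toward the reactant side would balance in a central transition state.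

That is all the forecaster had, so let us open the calculation. It locates a saddle point with a single imaginary frequency of 440i cm-1, and the path has a single stage. At that saddle point the reacting atoms form a ring of six atoms, and they lie roughly as in the chair form of cyclohexane. N8-C4 makes up 44% of the stretching of the two forming and breaking bonds in the imaginary mode, and O1-C3 makes up 56% of the stretching of the two forming and breaking bonds in the imaginary mode.

Your first question was about height, so we need one convention: energies are given in free energy (low modes after Grimme, 1 atm) at ωB97M-V/def2-TZVP//B3LYP-D3(BJ)/def2-SVP in the gas phase and a barrier is counted from the minimum at the reactant end of the path, unless something else is named. Over the whole step the calculation gives a reaction energy that comes to -10.9 kcal/mol in free energy (low modes after Grimme, 1 atm) between the minima at the two ends of the path at ωB97M-V/def2-TZVP//B3LYP-D3(BJ)/def2-SVP in the gas phase. Now the climb itself. Level after level on the same structures (the saddle point and the minima on both sides, from B3LYP-D3(BJ)/def2-SVP), the barrier in free energy (low modes after Grimme, 1 atm) above the minimum at the reactant end of the path in the gas phase reads 35.8 kcal/mol at B3LYP-D3(BJ)/def2-SVP, 38.4 kcal/mol at B3LYP/6-31G(d), 39.3 kcal/mol at PBE0-D3(BJ)/def2-SVP, 40.5 kcal/mol at ωB97X-D/def2-TZVP and 40.1 kcal/mol at ωB97M-V/def2-TZVP. The blind forecast of 30.0 kcal/mol for the barrier in free energy (low modes after Grimme, 1 atm) above the minimum at the reactant end of the path at ωB97M-V/def2-TZVP//B3LYP-D3(BJ)/def2-SVP in the gas phase lies 10.1 kcal/mol under the calculated value.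

Your second question concerns the two bonds at the heart of the step. The optimised structures give the breaking bond as O1-C3 at 1.44 Å at the reactant end of the path and O1-C3 at 1.99 Å at the transition state. The forecast of 1.98 Å for O1-C3 is 0.01 Å shorter than the calculated value and counts as a hit. The forming bond appears as N8-C4 at 1.47 Å at the product end of the path and N8-C4 at 2.17 Å at the transition state. The forecast of 2.25 Å for N8-C4 is 0.08 Å longer than the calculated value and counts as a hit.

That leaves the look of the transition state, and for this lengths are joined by bond orders: by bond order is meant the Wiberg bond order in the IAO basis, by charge the IAO charge, at B3LYP-D3(BJ)/def2-SVP. The saddle point shows a bond order of 0.32 for N8-C4 at the transition state and a bond order of 0.36 for O1-C3. Elsewhere in the ring it has a bond order of 1.38 for C9-O1 and a bond order of 1.46 for C3-C7. Beside these stand a bond order of 1.51 for N8-C9 and a bond order of 1.41 for C7-C4. Measured along the way from one end to the other, N8-C4 has covered 33% of the way to its product bond order, and O1-C3 has covered 60% of the way to its product bond order. O1-C3 is further along than N8-C4 at the transition state. On average the two forming and breaking bonds stand at 47% of their change in bond order at the transition state. The blind forecast that the transition state would be central holds: the transition state is central.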